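Question: how does the five-membered lactam `CC1=C(O)C(=O)N(C)C1` contract to the aziridine `CN1C[C@]1(C)C(O)=C=O`, where on the path does the transition state lie, and how high is the barrier?

Start with the groups on the reacting atoms, using the labels of `C[C:9]1=[C:5](O)[C:4](=[O:6])[N:2](C)C1>>C[C@:9]1([C:5](O)=[C:4]=[O:6])C[N:2]1C`. N2 carries a methyl group and sits in the ring between the carbonyl carbon C4 and a methylene group. C4 bears the carbonyl oxygen O6 and is joined to C5, which carries a hydroxyl group. C5 is doubly bonded to C9, and C9 bears a methyl group and is joined to the same ring methylene that leads back to N2. In the product N2, C9 and that methylene make a three-membered ring, and C9 carries the chain of C5, C4 and O6 as a hydroxyketene. So N2-C9 forms and N2-C4 breaks. The drawn structures also show that C5-C9 drops to a single bond and that C4-C5 rises to a double bond. The reacting atoms N2, C4, C5 and C9 make a ring of four atoms at the transition state.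

What would one expect from the structures alone? The forecaster pictured the nitrogen shifting from one end of the three-carbon unit to the other in a single event, so it expected one stage with no intermediate. The forecaster reasoned that the product gives up the stabilisation of the amide, builds a three-membered ring and creates a ketene, so that it should lie high above the reactant. The transition state was therefore expected to look like the product, that is, to be late. On the sequence, the forecaster argued that the amide bond must loosen before the nitrogen lone pair could swing over to C9, so N2-C4 should change before N2-C9. The same costs of the product were the forecaster's grounds for the barrier it guessed.

Now follow the path from the reactant end. Two conventions come in here: barriers are counted from the minimum at the reactant end of the path; unless something else is named they are given in electronic energy, in the gas phase, at B3LYP-D3(BJ)/def2-SVP, and the bond orders are of Wiberg's kind, in the IAO basis. Look at the two bonds to nitrogen on the way up: at 26% of the stretch of the path in which the bonds change the electronic energy at B3LYP-D3(BJ)/def2-SVP in the gas phase is 57.1 kcal/mol above the minimum at the reactant end of the path, with N2-C9 at 2.23 Å (bond order 0.01), N2-C4 at 1.46 Å (0.99). The top of the path is a 94.3 kcal/mol barrier in electronic energy above the minimum at the reactant end of the path at B3LYP-D3(BJ)/def2-SVP in the gas phase, and beside it stands a 93.4 kcal/mol barrier in electronic energy above the minimum at the reactant end of the path at ωB97M-V/def2-TZVP//B3LYP-D3(BJ)/def2-SVP in the gas phase. On the height: the blind forecast of 60.0 kcal/mol for the barrier in electronic energy above the minimum at the reactant end of the path at B3LYP-D3(BJ)/def2-SVP in the gas phase lies 34.3 kcal/mol under the calculated value. On the place of the top, the transition state comes at 49% of the stretch of the path in which the bonds change, and the blind forecast that the transition state would be late does not hold: judged by how far the bond changes have come, the transition state is central.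

Beyond the top, look at the same two bonds again: at 75% of the stretch of the path in which the bonds change the electronic energy at B3LYP-D3(BJ)/def2-SVP in the gas phase is 83.0 kcal/mol above the minimum at the reactant end of the path, with N2-C9 at 1.47 Å (bond order 0.90), N2-C4 at 2.02 Å (0.30). On the sequence of the two bonds: the blind forecast that N2-C4 would change before N2-C9 along the path does not hold: along the path N2-C9 and N2-C4 change together. On the shape of the path: the forecast that the path would run in one stage holds: the path has a single stage.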